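How far apart do two kinds of calculation put the barrier of this step, does it go with others of its kind, and what do I allow for on a next one?

Good question, and the place to begin is the groups on and next to the four labelled atoms in `[H]/N=[CH:1]\[C:2](C(C)(C)O)=[CH:6]/[O:8]N>>CC(C)(O)[C:2]#[CH:6].[H]/N=[CH:1]\[O:8]N`. A carbon-oxygen bond forms, a carbon-carbon bond breaks, a carbon-oxygen bond breaks and a carbon-carbon double bond becomes a triple bond: this pattern the step shares with the other members of its class, steps that start from one molecule, all from a public data set, all recomputed alike. For the class it counts which bonds change and which of them share an atom, nothing else in the molecule; no member has more than 10 non-hydrogen atoms.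

Now take the reactant atom by atom. It is one open-chain molecule built on a double bond between C2 and C6. C1 is bonded to C2 and is the carbon of an imine: it bears one hydrogen and a double bond to a nitrogen, and that nitrogen bears a hydrogen of its own. C2 also carries a tertiary carbon with two methyl groups and a hydroxy group, so a tertiary alcohol stands right next to a reacting atom. C6 bears one hydrogen and O8, and O8 in turn carries an amino group, which puts an oxygen-nitrogen single bond at that end of the chain.

The new bond is C1-O8, between the imine carbon and the oxygen. C2-C1 breaks and C6-O8 breaks, which gives two molecules. At the saddle point C1, C2, C6 and O8 form a ring of four atoms. The bond between C2 and C6 becomes a triple bond, and one product is an alkyne: C2 now bears the tertiary carbon beside that triple bond, and C6 its hydrogen. In the other product C1 bears O8 in the place of C2.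

Both barriers are electronic energies in the gas phase, counted from the minimum at the reactant end of the path, on geometries from B3LYP-D3(BJ)/def2-SVP. Between M06-2X/def2-TZVP and ωB97M-V/def2-TZVP this step's barrier moves by -1.5 kcal/mol: from 88.6 kcal/mol to 87.1 kcal/mol. Among the 87 steps of its class computed alike the median move is -2.3 kcal/mol; between -3.5 kcal/mol and -1.5 kcal/mol lie eight of ten: this step lies at the upper edge of that span. The barrier at ωB97M-V/def2-TZVP of a next step computed alike is estimated by its barrier at M06-2X/def2-TZVP with the class's median added, give or take 1.2 kcal/mol: of the steps counted, eight of ten or more bear that out. With nothing added this step's barriers at M06-2X/def2-TZVP and at ωB97M-V/def2-TZVP lie 1.5 kcal/mol apart; the sum with the median, 86.3 kcal/mol, is 0.8 kcal/mol off, within the allowance. This step is itself among the 87 steps counted.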